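The reactant `C/[CH:4]=[CH:5]/[CH2:9][O:2]/[CH:7]=[CH:8]/C1CCCC1` is an ether. On one side of O2 stands the methylene carbon C9, which leads on to the double bond between C5 and C4; C4 bears a methyl group. On the other side O2 is bonded to C7, which is doubly bonded to C8; C8 bears a cyclopentyl ring.

What has to change to reach `C[C@@H:4]([CH:5]=[CH2:9])[C@H:8](C1CCCC1)[CH:7]=[O:2]`? C8-C4 forms and O2-C9 breaks. C7-O2 rises to a double bond, and so does C9-C5. C8-C7 drops to a single bond, as does C5-C4. The product holds an aldehyde group at C7, a vinyl group made of C5 and C9, and two neighbouring stereocentres, C4 and C8, which keep the methyl group and the cyclopentyl ring.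

What does the saddle point look like? The reacting atoms C4, C5, C9, O2, C7 and C8 form a ring of six atoms there, in the boat shape. This saddle point and the minima on both sides were optimised at B3LYP-D3(BJ)/def2-SVP in the gas phase; each further level is a single point on those structures.

How high is the barrier, and how does its value depend on the level that is named with it? A convention comes ahead of the numbers: energies are given in electronic energy at B3LYP-D3(BJ)/def2-SVP in the gas phase, unless something else is named, and a barrier is counted from the reactant at its lowest located minimum.

For the climb from the ether to the boat-shaped saddle point, the barrier in electronic energy above the reactant at its lowest located minimum in the gas phase, always with the saddle point and the minima on both sides as optimised at B3LYP-D3(BJ)/def2-SVP, comes to 31.2 kcal/mol at B3LYP-D3(BJ)/def2-SVP, 30.2 kcal/mol at B3LYP-D3(BJ)/6-31G(d), 39.4 kcal/mol at M06-2X/def2-TZVP, 35.1 kcal/mol at PBE0-D3(BJ)/def2-SVP, 33.8 kcal/mol at PBE0-D3(BJ)/def2-TZVP and 38.8 kcal/mol at ωB97X-D/def2-SVP.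

What does the step give back once the aldehyde has relaxed? The geometry's own level yields a reaction energy of -13.4 kcal/mol in electronic energy between the separate, relaxed molecules of the two sides at B3LYP-D3(BJ)/def2-SVP in the gas phase. With the other basis set the result is a reaction energy of -13.9 kcal/mol in electronic energy between the separate, relaxed molecules of the two sides at B3LYP-D3(BJ)/6-31G(d)//B3LYP-D3(BJ)/def2-SVP in the gas phase. Next stands a reaction energy of -12.6 kcal/mol in electronic energy between the separate, relaxed molecules of the two sides at M06-2X/def2-TZVP//B3LYP-D3(BJ)/def2-SVP in the gas phase. Then come a reaction energy of -14.1 kcal/mol in electronic energy between the separate, relaxed molecules of the two sides at PBE0-D3(BJ)/def2-SVP//B3LYP-D3(BJ)/def2-SVP in the gas phase and a reaction energy of -13.2 kcal/mol in electronic energy between the separate, relaxed molecules of the two sides at PBE0-D3(BJ)/def2-TZVP//B3LYP-D3(BJ)/def2-SVP in the gas phase. The remaining value is a reaction energy of -15.6 kcal/mol in electronic energy between the separate, relaxed molecules of the two sides at ωB97X-D/def2-SVP//B3LYP-D3(BJ)/def2-SVP in the gas phase.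

How do the barriers stand against that of the geometry's own level? Set against B3LYP-D3(BJ)/def2-SVP, M06-2X/def2-TZVP//B3LYP-D3(BJ)/def2-SVP raises the barrier, counted from the reactant at its lowest located minimum, by 8.1 kcal/mol, both in electronic energy in the gas phase. Set against B3LYP-D3(BJ)/def2-SVP, PBE0-D3(BJ)/def2-SVP//B3LYP-D3(BJ)/def2-SVP raises the barrier, counted from the reactant at its lowest located minimum, by 3.9 kcal/mol, both in electronic energy in the gas phase. Set against B3LYP-D3(BJ)/def2-SVP, PBE0-D3(BJ)/def2-TZVP//B3LYP-D3(BJ)/def2-SVP raises the barrier, counted from the reactant at its lowest located minimum, by 2.5 kcal/mol, both in electronic energy in the gas phase. Set against B3LYP-D3(BJ)/def2-SVP, ωB97X-D/def2-SVP//B3LYP-D3(BJ)/def2-SVP raises the barrier, counted from the reactant at its lowest located minimum, by 7.5 kcal/mol, both in electronic energy in the gas phase.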